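`COC(=O)[C:8]1=[C:6](C2CC2)[CH2:2][C:9](=[O:4])[CH2:1]1`

The carbonyl carbon C9 of `COC(=O)[C:8]1=[C:6](C2CC2)[CH2:2][C:9](=[O:4])[CH2:1]1`, double-bonded to O4, has the methylene carbons C1 and C2 as its ring neighbours; C1 is bonded to C8, which carries a methyl ester group, C2 is bonded to C6, which carries a cyclopropyl group, and C6 and C8 share the double bond of the ring. The ring as drawn has five members. The reaction as drawn is `COC(=O)[C:8]1=[C:6](C2CC2)[CH2:2][C:9](=[O:4])[CH2:1]1>>COC(=O)[C:8]([C:6](C1CC1)=[CH2:2])=[CH2:1].[C-:9]#[O+:4]`. The step drawn here, read from left to right, is a cheletropic loss of carbon monoxide from a cyclic ketone to a diene. Two bonds break, C2-C9 and C1-C9, and C9 and O4 make up the carbon monoxide `[C-:9]#[O+:4]`. The C9-O4 bond, double in the ketone, is drawn triple in that product, with a formal negative charge on C9 and a formal positive charge on O4. The C2-C6 bond rises to a double bond, the C8-C1 bond rises to a double bond, and the C6-C8 bond drops to a single bond. The organic product `[CH2:1]=[C:8]([C:6](=[CH2:2])C1CC1)C(=O)OC` is an open-chain diene with C1 and C2 as its methylene ends. The level is B3LYP-D3(BJ)/def2-SVP throughout, and the kind of energy is electronic; a barrier is counted from the reactant at its lowest located minimum; nothing was optimised in a solvent model: the gas-phase geometries are kept, and the energy in such a model is computed on them as they are. In the gas phase this step's barrier is 58.2 kcal/mol; in a conductor-like polarizable continuum model of toluene it is 59.8 kcal/mol; that makes a shift of +1.6 kcal/mol. Looking at all 453 counted steps of this class, the median shift of the barrier is +1.1 kcal/mol; eight of ten lie between +0.6 kcal/mol and +1.4 kcal/mol; this step belongs to those counted and lies above that span. When a further step of the class is taken up, the class's rule gives that step's barrier in the conductor-like model of toluene as the one in the gas phase plus 1.1 kcal/mol, plus or minus 0.5 kcal/mol (so far does the span reach from its median); the margin is as wide as the shift scatters in the class and says nothing of a model's accuracy. On the present step 58.2 kcal/mol plus 1.1 kcal/mol comes out at 59.3 kcal/mol; the calculation in the conductor-like model of toluene gives 59.8 kcal/mol; the two lie 0.5 kcal/mol apart, inside the margin; without the 1.1 kcal/mol of the rule the gap is 1.6 kcal/mol; the margin goes by the span's longer side, so a step past the end that lies nearer the median may still be inside it.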